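`N#C[c:8]1[n:9][n:5][nH:3][cH:4]1`

Bond bookkeeping before anything else: N3-N5 breaks, and that is the only bond of the ring that is cut. The reactant is `N#C[c:8]1[n:9][n:5][nH:3][cH:4]1`, a five-membered ring in which N3 carries the hydrogen, C4 carries a hydrogen, and C8 carries the cyano group. The ring runs N3, C4, C8, N9, N5 and back to N3. Cutting N3-N5 leaves an open chain, `[H]/[N:3]=[CH:4]/[C-:8](C#N)[N+:9]#[N:5]`. As drawn, N3 and C4 end up as an imine unit, C8 bears a formal negative charge and keeps its cyano group, N9 bears a formal positive charge, and N5 is the terminal nitrogen, now triply bonded to N9. The whole step is `N#C[c:8]1[n:9][n:5][nH:3][cH:4]1>>[H]/[N:3]=[CH:4]/[C-:8](C#N)[N+:9]#[N:5]`.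

One set of structures underlies all of what comes next: the saddle point and the minima on both sides of it were optimised once, at B3LYP-D3(BJ)/def2-SVP, and every other level is a single point on those structures.

Questions to keep in mind for later. How high is the barrier for opening the ring? What does each of the other levels give for it? And what does the dispersion term do to this number?

Convention for these notes: the level is B3LYP-D3(BJ)/def2-SVP in the gas phase and the energies are given in electronic energy, unless something else is named; a barrier is counted from the minimum at the reactant end of the path.

For the climb from the ring to the saddle point, the optimisation yields a barrier of 25.6 kcal/mol in electronic energy above the minimum at the reactant end of the path at B3LYP-D3(BJ)/def2-SVP in the gas phase. Leaving the dispersion term out, the same climb comes out as a barrier of 25.9 kcal/mol in electronic energy above the minimum at the reactant end of the path at B3LYP/def2-SVP//B3LYP-D3(BJ)/def2-SVP in the gas phase. Next level, and the single points yield a barrier of 31.3 kcal/mol in electronic energy above the minimum at the reactant end of the path at M06-2X/def2-TZVP//B3LYP-D3(BJ)/def2-SVP in the gas phase. The remaining level has a barrier of 30.9 kcal/mol in electronic energy above the minimum at the reactant end of the path at ωB97M-V/def2-TZVP//B3LYP-D3(BJ)/def2-SVP in the gas phase.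

Now the energy of the open chain against the ring. The calculation finds a reaction energy in electronic energy between the minima at the two ends of the path at B3LYP-D3(BJ)/def2-SVP in the gas phase that comes to 20.2 kcal/mol. With the dispersion term left out there is a reaction energy in electronic energy between the minima at the two ends of the path at B3LYP/def2-SVP//B3LYP-D3(BJ)/def2-SVP in the gas phase that comes to 20.0 kcal/mol. Then comes a reaction energy in electronic energy between the minima at the two ends of the path at M06-2X/def2-TZVP//B3LYP-D3(BJ)/def2-SVP in the gas phase that comes to 21.4 kcal/mol. The fourth entry is a reaction energy in electronic energy between the minima at the two ends of the path at ωB97M-V/def2-TZVP//B3LYP-D3(BJ)/def2-SVP in the gas phase that comes to 23.3 kcal/mol.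

Now the shifts in the barrier against the level of the geometry, same order of levels. On the dispersion term, at B3LYP-D3(BJ)/def2-SVP, in electronic energy, the D3(BJ) dispersion term moves the barrier, counted from the minimum at the reactant end of the path, by 0.3 kcal/mol, which counts as about the same. Going from B3LYP-D3(BJ)/def2-SVP to M06-2X/def2-TZVP//B3LYP-D3(BJ)/def2-SVP, in electronic energy in the gas phase, raises the barrier, counted from the minimum at the reactant end of the path, by 5.6 kcal/mol. Going from B3LYP-D3(BJ)/def2-SVP to ωB97M-V/def2-TZVP//B3LYP-D3(BJ)/def2-SVP, in electronic energy in the gas phase, raises the barrier, counted from the minimum at the reactant end of the path, by 5.3 kcal/mol.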